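Ring first: at the transition state the reacting atoms form a ring of six, and its shape is a chair. The reaction as drawn is `COC(=O)C[C:7]([CH2:3][CH2:6][CH:8]=[CH2:1])=[CH2:9]>>COC(=O)C[C:7](=[CH2:3])[CH2:9][CH2:1][CH:8]=[CH2:6]`. Strip the labels and both sides are the same molecule, `C=CCCC(=C)CC(=O)OC`, so the step is degenerate and only the labels tell reactant from product.

Walk along the reactant from C7. This carbon carries three things: an arm that leads through one methylene to the methyl ester, a double bond to the methylene end C9, and a single bond to C3. From C3 the chain runs to C6, then to C8, and C8 is double-bonded to the methylene end C1. So C9, C7, C3, C6, C8 and C1 make an open chain of six carbons with a double bond at each end and the single bond C6-C3 in the middle: a diene of the kind that undergoes a Cope rearrangement.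

The two ends of that chain are the atoms that meet. C1-C9 forms and C6-C3 breaks. One single bond is traded for another, so the double bonds shift as well: C8-C6 rises to a double bond, C3-C7 rises to a double bond, C1-C8 drops to a single bond and C7-C9 drops to a single bond. Now read the product from C7 again: C3 is the methylene end on its double bond, C9 is a chain methylene bonded to C1, C1 is bonded to C8, and C8 is double-bonded to C6, the new methylene end. Both sides are neutral as drawn, and the ester arm on C7 keeps every one of its bonds.

Each number in a solvent rests on single points at the gas-phase geometries, in electronic energy at B3LYP-D3(BJ)/def2-SVP, and is set against the gas phase; the barrier is counted from the minimum at the reactant end of the path; up to 0.5 kcal/mol counts as about the same. For this chair saddle point, the calculation finds a barrier of 30.9 kcal/mol in the gas phase. For acetonitrile, the conductor-like model raises the barrier by 0.9 kcal/mol; SMD raises it by 0.8 kcal/mol. C7 is the one carbon of the six chain carbons that carries a substituent. For toluene, the conductor-like model raises the barrier by 0.5 kcal/mol; SMD raises it by 0.1 kcal/mol: both count as about the same as in the gas phase. Acetonitrile and toluene leave the barrier about where the other does, 0.4 kcal/mol apart, both in the conductor-like model. Charges are IAO charges. The labelled atoms as drawn are C1 and C9, the methylene ends that join, C3 and C6, the chain methylenes that part, and C7 and C8, the two inner alkene carbons; at them C1-C9 forms, C6-C3 breaks, C8-C6 rises to a double bond, C3-C7 rises to a double bond, C1-C8 drops to a single bond and C7-C9 drops to a single bond. The labelled atoms bear about as much charge, whatever its sign, at the transition state as at the reactant end of the path. In every 100 steps computed alike whose labelled atoms bear about as much charge, signs aside, at the transition state, acetonitrile in the conductor-like model lowers the barrier in 51, raises it in 16 and leaves it about the same in 33: this step belongs to the 16 with the higher barrier; in SMD acetonitrile raises this step's barrier.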